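Read the two partners as drawn. `CC[c:8]1o[cH:6][cH:2][cH:3]1` is a ring of five atoms with one oxygen in it, and its ethyl group stands on C8. C6, the other carbon bonded to the ring oxygen, carries a hydrogen and no other group, and C3 and C2 link C8 and C6 along the far side of the ring. `COC(=O)C[CH:7]=[O:9]` is an aldehyde: C7 is the carbonyl carbon, O9 is its oxygen, and C7 also carries a methylene that leads to the methyl ester group.

Two bonds form on every path, and the fork lies in which ends pair up. On the ortho side the new bonds are C8-C7 and C6-O9, as in `CC[c:8]1o[cH:6][cH:2][cH:3]1.COC(=O)C[CH:7]=[O:9]>>CC[C@@:8]12O[C@@H:6]([CH:2]=[CH:3]1)[O:9][C@@H:7]2CC(=O)OC`. On the meta side the new bonds are C6-C7 and C8-O9, as in `CC[c:8]1o[cH:6][cH:2][cH:3]1.COC(=O)C[CH:7]=[O:9]>>CC[C@@:8]12O[C@@H:6]([CH:2]=[CH:3]1)[C@@H:7](CC(=O)OC)[O:9]2`. Each pairing goes by an exo and an endo path, and that makes four paths with four products: the exo ortho path gives `CC[C@@:8]12[CH:3]=[CH:2][C@@H:6]([O:9][C@@H:7]1CC(=O)OC)O2`, the endo meta path gives `CC[C@:8]12[CH:3]=[CH:2][C@H:6](O1)[C@@H:7](CC(=O)OC)[O:9]2`, the exo meta path gives `CC[C@@:8]12[CH:3]=[CH:2][C@@H:6](O1)[C@@H:7](CC(=O)OC)[O:9]2` and the endo ortho path gives `CC[C@:8]12[CH:3]=[CH:2][C@H:6]([O:9][C@@H:7]1CC(=O)OC)O2`. On each path C7-O9 drops to a single bond, C8-C3 and C2-C6 drop to single bonds, and C3-C2 rises to a double bond. All four pass through a transition state in which the reacting atoms form a ring of six atoms.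

From these structures the forecaster reasoned that the ethyl group on C8 would push electron density to C6 and that C6 would be the best match for the aldehyde carbon C7. It reasoned that the carbon-carbon bond would run ahead of the carbon-oxygen bond, and that positive charge would gather on the ring carbon still waiting for O9. That charge should sit well on C8 with the ethyl group and the ring oxygen beside it, and it would sit poorly on the bare C6. The forecaster expected that both meta paths would lie below both ortho paths. The forecaster thought that the saturated arm with its ester would offer little to the furan ring, and that it would mostly get in the way in the endo arrangement. It expected that exo would lie below endo in each pair.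

Energies are given in electronic energy at ωB97M-V/def2-TZVP//B3LYP-D3(BJ)/def2-SVP in the gas phase and a barrier is counted from the separated molecules, unless something else is named. Turning to the four barriers, the blind forecast that the barriers would rise in the order the exo meta path, the endo meta path, the exo ortho path and the endo ortho path does not hold: in rising order of the barrier in electronic energy above the separated molecules at ωB97M-V/def2-TZVP//B3LYP-D3(BJ)/def2-SVP in the gas phase: the endo meta path, 19.3 kcal/mol, and the exo meta path, 19.6 kcal/mol, about the same; the endo ortho path, 21.1 kcal/mol; the exo ortho path, 24.4 kcal/mol.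

Next comes the shape of each saddle point, and with it the question of how far the new bonds have come. The bond orders are of Wiberg's kind, in the IAO basis, at B3LYP-D3(BJ)/def2-SVP. The optimised structure has C8-C7 at 1.91 Å and C6-O9 at 1.99 Å at the transition state of the exo ortho path. C8-C7 has made 62% of its change in bond order, and C6-O9 has made 42% of its change in bond order.

What about the meta pairing? Here the structure shows C6-C7 at 1.85 Å and C8-O9 at 2.02 Å at the transition state of the endo meta path. C6-C7 has made 65% of its change in bond order, and C8-O9 has made 39% of its change in bond order. At the transition state of the endo meta path, C6-C7 is further along than C8-O9.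

The exo partner of that path has C6-C7 at 1.86 Å and C8-O9 at 2.05 Å at the transition state of the exo meta path. C6-C7 has made 64% of its change in bond order, and C8-O9 has made 37% of its change in bond order. At the transition state of the exo meta path, C8-O9 is less advanced than C6-C7.

That leaves the fourth saddle point, with C8-C7 at 1.89 Å and C6-O9 at 1.97 Å at the transition state of the endo ortho path. C8-C7 has made 63% of its change in bond order, and C6-O9 has made 43% of its change in bond order. The transition state is central in all four paths.

Now set the barriers against one reference. Taking the two meta paths, the barrier in electronic energy above the separated molecules at ωB97M-V/def2-TZVP//B3LYP-D3(BJ)/def2-SVP in the gas phase of the endo meta path and that of the exo meta path lie 0.3 kcal/mol apart, which counts as about the same. The endo meta path and the exo meta path lie too close to name a winner. Across the pairings, the barrier in electronic energy above the separated molecules at ωB97M-V/def2-TZVP//B3LYP-D3(BJ)/def2-SVP in the gas phase of the endo meta path lies 1.8 kcal/mol below that of the endo ortho path. The remaining comparison is that the barrier in electronic energy above the separated molecules at ωB97M-V/def2-TZVP//B3LYP-D3(BJ)/def2-SVP in the gas phase of the endo meta path lies 5.1 kcal/mol below that of the exo ortho path.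

What remains is where each product ends up relative to the two starting molecules. The calculation has a reaction energy of -0.3 kcal/mol in electronic energy between the separate, relaxed molecules of the two sides at ωB97M-V/def2-TZVP//B3LYP-D3(BJ)/def2-SVP in the gas phase on the exo ortho path. Next comes a reaction energy of -3.2 kcal/mol in electronic energy between the separate, relaxed molecules of the two sides at ωB97M-V/def2-TZVP//B3LYP-D3(BJ)/def2-SVP in the gas phase on the endo meta path. Then comes a reaction energy of -4.2 kcal/mol in electronic energy between the separate, relaxed molecules of the two sides at ωB97M-V/def2-TZVP//B3LYP-D3(BJ)/def2-SVP in the gas phase on the exo meta path. The fourth is a reaction energy of -1.3 kcal/mol in electronic energy between the separate, relaxed molecules of the two sides at ωB97M-V/def2-TZVP//B3LYP-D3(BJ)/def2-SVP in the gas phase on the endo ortho path.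

Does the reaction energy go along with the barrier here?

Among the four paths, in every pair that differs in both, the lower barrier in electronic energy above the separated molecules at ωB97M-V/def2-TZVP//B3LYP-D3(BJ)/def2-SVP in the gas phase goes with the lower reaction energy between the separate, relaxed molecules of the two sides; in one further pair the barrier differs though the reaction energy does not.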